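`C/[C:6](N)=[CH:5]\[O:3]N.[H][H]`

On C6 sit a methyl group and an amino group. On C5 sit one hydrogen and O3, and O3 carries an amino group of its own. C5 and C6 are joined by a double bond. The second partner is a molecule of dihydrogen, Ha-Hb. The reaction as drawn is `C/[C:6](N)=[CH:5]\[O:3]N.[H][H]>>C[C:6](N)([O:3]N)[CH3:5]`.

What must change between the two sides? O3 moves from C5 to C6: C6-O3 forms and C5-O3 breaks. Ha-Hb breaks, and C5-Ha and C5-Hb form. C6-C5 drops to a single bond. Three bonds form and two break in one step, and C6 ends with two methyl groups, an amino group and O3 around it.

In what sequence should these changes come? The forecaster pictured a shift of the aminooxy group from C5 to C6 that would leave a carbene-like carbon at C5. The forecaster reasoned that the oxygen would bridge C5 and C6 while C5-O3 stretched. The forecaster thought the amino group on C6 would stabilise positive character there, and it thought the methyl group would add a little. Attack of dihydrogen on such a carbon should need very little activation. It reasoned that the empty orbital on carbon would accept the sigma bond of dihydrogen. Ha-Hb should therefore stay essentially intact at the saddle point and break only on the far side. The forecaster concluded that C6-O3 would change first and Ha-Hb last, and that the path would run in two stages through one saddle point.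

What should the structures say about the place and height of that saddle point? The forecaster judged that the transition state would be central, since the oxygen would have largely moved while the two new carbon-hydrogen bonds would still be absent. The forecaster argued that breaking a carbon-oxygen bond and the pi bond to reach the carbene would cost more than the donors could give back, and it concluded that this cost would fix the barrier.

Now the path itself, from the reactant end. Barriers are counted from the complex of the two partners; unless something else is named they are given in electronic energy, in the gas phase, at B3LYP-D3(BJ)/def2-SVP. Throughout, bond orders are Wiberg bond orders in the IAO basis.

Where do the atoms stand at the opening of the stretch? Three things deserve a look: O3 between C5 and C6, the distances from C5 to the two hydrogens, and the pair Ha-Hb. In the calculation, at 1% of the stretch of the path in which the bonds change the electronic energy at B3LYP-D3(BJ)/def2-SVP in the gas phase is 51.4 kcal/mol above the complex of the two partners, with C6-O3 at 2.10 Å (bond order 0.13), C5-Ha at 2.59 Å (0.02), C5-Hb at 3.27 Å (0.02), Ha-Hb at 0.77 Å (0.97), C5-O3 at 1.48 Å (0.90).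

Where does the saddle point lie? The transition state comes at 75% of the stretch of the path in which the bonds change. The molecule at that place is the one to inspect next, with the same bonds in the same order. Bond by bond, at 75% of the stretch of the path in which the bonds change the electronic energy at B3LYP-D3(BJ)/def2-SVP in the gas phase is 73.6 kcal/mol above the complex of the two partners, with C6-O3 at 1.56 Å (bond order 0.71), C5-Ha at 1.62 Å (0.23), C5-Hb at 2.10 Å (0.20), Ha-Hb at 0.81 Å (0.75), C5-O3 at 1.96 Å (0.35).

How high is that saddle point? The calculation finds a barrier of 73.6 kcal/mol in electronic energy above the complex of the two partners at B3LYP-D3(BJ)/def2-SVP in the gas phase. Beside it stands a barrier of 72.5 kcal/mol in electronic energy above the complex of the two partners at ωB97M-V/def2-TZVP//B3LYP-D3(BJ)/def2-SVP in the gas phase. The blind forecast of 62.0 kcal/mol for the barrier in electronic energy above the complex of the two partners at B3LYP-D3(BJ)/def2-SVP in the gas phase came out 11.6 kcal/mol too low. As to where the saddle point lies, the blind forecast that the transition state would be central holds: judged by how far the bond changes have come, the transition state is central.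

Do the bonds change together or one after the other? Take the two bonds at O3: C6-O3 is half changed at 45% of the stretch of the path in which the bonds change, and C5-O3 is half changed at 63% of that stretch. Now the three bonds of the hydrogens: Ha-Hb is half changed at 83% of that stretch, C5-Ha is half changed at 84% of that stretch, and C5-Hb is half changed at 85% of that stretch. Along the path C6-O3 changes before C5-Ha, and along the path C6-O3 changes before C5-Hb. Along the path C5-O3 changes before Ha-Hb, and along the path Ha-Hb and C5-Hb change together.

A look back at the saddle point adds two comparisons. C6-O3 is further along than Ha-Hb at the transition state, and at the transition state, C5-O3 is further along than Ha-Hb. The blind forecast that C6-O3 would change before Ha-Hb along the path holds: along the path C6-O3 changes before Ha-Hb. On the shape of the path, the forecast that the path would run in two stages does not hold: the path runs in one stage.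

What is left to look at? The next place to inspect is C5 with its two hydrogens, together with the pair Ha-Hb and the contact between C5 and O3. In the calculation, at 96% of the stretch of the path in which the bonds change the electronic energy at B3LYP-D3(BJ)/def2-SVP in the gas phase is 36.6 kcal/mol above the complex of the two partners, with C6-O3 at 1.53 Å (bond order 0.80), C5-Ha at 1.13 Å (0.86), C5-Hb at 1.41 Å (0.84), Ha-Hb at 1.17 Å (0.09), C5-O3 at 2.14 Å (0.05).

The point at 96% of that stretch is not the path's end: its energy stands 74.7 kcal/mol above the minimum at the product end of the path. The whole step has a reaction energy in electronic energy between the minima at the two ends of the path at B3LYP-D3(BJ)/def2-SVP in the gas phase that comes to -38.1 kcal/mol.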